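`C=[C:1](/[N:5]=[CH:6]\C)[CH:8]=O`

The ring of atoms in which the bonds change has four members at the saddle point, C1, N5, C6 and C8, and the step that contains it is drawn as `C=[C:1](/[N:5]=[CH:6]\C)[CH:8]=O>>C=[C:1]=[N:5][CH:6](C)[CH:8]=O`. In this step a carbon-carbon bond forms, a carbon-carbon bond breaks, a carbon-nitrogen single bond becomes a double bond and a carbon-nitrogen double bond becomes a single bond; the steps of its class, steps that start from one molecule, taken from two public data sets and computed anew, all share this pattern of bonds between the same elements. The class takes in which changing bonds share an atom and leaves out all else in a structure; in size the members go up to 10 non-hydrogen atoms.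

The reactant is an open-chain molecule, and neither it nor the product carries a formal charge. C1 is an alkene carbon: it carries a terminal methylene group through a double bond and has single bonds to N5 and to C8. C8 is the carbon of an aldehyde group, with its oxygen and its one hydrogen. N5 is an imine nitrogen, double-bonded to C6, and C6 bears a methyl group and one hydrogen. Neither C1 nor N5 carries a hydrogen, and in the reactant C8 and C6 are linked only through C1 and N5. In the step, the new bond C8-C6 forms and C1-C8 breaks. C1-N5 rises to a double bond and C6-N5 drops to a single bond. The product is a ketenimine: C1 now bears double bonds to the methylene carbon and to N5 and nothing else, while C6 is a saturated carbon bearing N5, the methyl group, one hydrogen and the aldehyde group. That makes C6 a stereocentre, drawn with no configuration.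

In this class one molecule passes through the saddle point; level, geometries and harmonic frequencies: B3LYP-D3(BJ)/def2-SVP; an ideal gas, 298.15 K, 1 atm; barriers count from the minimum at the reactant end of the path. To reach a free energy of activation the electronic barrier is corrected for zero-point energy, for thermal enthalpy and, through minus the temperature times its change, for entropy. This step has an electronic barrier of 77.1 kcal/mol; in free energy it stands at 74.8 kcal/mol: a correction of -2.3 kcal/mol. Four in five of 139 counted steps of the class show a correction from -4.0 kcal/mol to -0.6 kcal/mol, median -2.2 kcal/mol; this step's correction lies inside that range. An estimate for a further step of the class: its electronic barrier with 2.2 kcal/mol taken off, give or take 1.8 kcal/mol; at least four counted steps in five bear that out. Tried on this step: 77.1 kcal/mol with 2.2 kcal/mol taken off comes to 74.9 kcal/mol; the calculation gives 74.8 kcal/mol: 0.1 kcal/mol off, inside the margin.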